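`CC(C)/[CH:2]=[S+:7]/[O-:5].c1coc([CH:6]=[CH2:9])c1`

Two bonds have to be made, C2-C6 and O5-C9. I read them off the drawing: `CC(C)/[CH:2]=[S+:7]/[O-:5].c1coc([CH:6]=[CH2:9])c1>>CC(C)[C@@H:2]1[S:7][O:5][CH2:9][C@H:6]1c1ccco1`. I take the left side apart. In the sulfine, C2 carries the isopropyl group and one hydrogen, and it is doubly bonded to S7. S7 holds the positive formal charge. O5 holds the negative one, on its single bond to S7. In the alkene, C6 carries the furan ring and one hydrogen. C9 is the methylene end, with two hydrogens. C2-S7 drops to a single bond. C6-C9 drops to a single bond. That settles my bookkeeping for the drawn bonds. The step drawn here, read from left to right, is a 1,3-dipolar cycloaddition of a sulfine (a thiocarbonyl oxide) to an alkene.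

Now the right side. I walk the new ring: C2 to S7, S7 to O5, O5 to C9, C9 to C6, C6 to C2. That makes a five-membered ring with sulfur and oxygen next to each other. The isopropyl group stays on C2. The furan ring stays on C6. So the two carbons that carry the substituents end up bonded to each other, and C9 ends up on oxygen. S7 and O5 carry no formal charge on this side. The transition state of this step is exo, and the reacting atoms form a ring of five atoms there.

I fix my conventions once. Energies are given in electronic energy at B3LYP-D3(BJ)/def2-SVP in the gas phase, unless something else is named, and a barrier is counted from the complex of the two partners. The bond orders are of Wiberg's kind, in the IAO basis.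

I look at the two pairs that must join, C2 with C6 and O5 with C9. 1% into the stretch of the path in which the bonds change, the electronic energy at B3LYP-D3(BJ)/def2-SVP in the gas phase stands at 7.9 kcal/mol above the complex of the two partners; C2-C6 is 2.77 Å long (bond order 0.04), O5-C9 is 2.55 Å long (0.07).

C2, C6, O5 and C9 are the atoms I keep watching. Where does the transition state lie? The transition state lies at 48% of the stretch of the path in which the bonds change.

How high is the barrier? The calculation gives a barrier in electronic energy above the complex of the two partners at B3LYP-D3(BJ)/def2-SVP in the gas phase that comes to 18.4 kcal/mol. Right beside it stands a barrier in electronic energy above the complex of the two partners at ωB97M-V/def2-TZVP//B3LYP-D3(BJ)/def2-SVP in the gas phase that comes to 26.0 kcal/mol.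

How far have the two forming bonds come at the transition state? The two forming bonds have made 38% of their change in bond order at the transition state, on average: by that measure (under 40% early, over 60% late) it is early; where it lies on the way, in per cent of the stretch, is another measure. The path has a single stage.

Beyond the saddle point I look at C2 with C6 and O5 with C9 again. 76% into the stretch of the path in which the bonds change, the electronic energy at B3LYP-D3(BJ)/def2-SVP in the gas phase stands at 4.7 kcal/mol above the complex of the two partners; C2-C6 is 2.05 Å long (bond order 0.69), O5-C9 is 1.67 Å long (0.81). The point at 76% of that stretch is not the path's end: its energy stands 35.6 kcal/mol above the minimum at the product end of the path. The step has a reaction energy of -30.9 kcal/mol in electronic energy between the minima at the two ends of the path at B3LYP-D3(BJ)/def2-SVP in the gas phase. The def2-SVP basis is too small for the bonds of oxidised sulfur. With the geometries unchanged, a better level, ωB97M-V/def2-TZVP, gives this step a reaction energy of -27.0 kcal/mol.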